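`C=[C:2]1O[CH:5]=[C:8](O)[N:7]1C`

Student: If I quote a barrier for this ring contraction, how far does the number depend on the level I name with it?

Tutor: Begin with the bonds that have to be made and broken. C2-C5 forms, and N7-C2 breaks. Those two are the whole change in connectivity, and you can read them off the labelled reaction, `C=[C:2]1O[CH:5]=[C:8](O)[N:7]1C>>C=[C:2]1O[CH:5]1/[C:8](O)=[N:7]/C`. In the reactant `C=[C:2]1O[CH:5]=[C:8](O)[N:7]1C`, the atoms C2, the ring oxygen, C5, C8 and N7 make a ring of five, with a methylene group on C2, a hydroxyl group on C8 and a methyl group on N7. In the product `C=[C:2]1O[CH:5]1/[C:8](O)=[N:7]/C`, C2, the oxygen and C5 are what remains of the ring, three atoms as drawn, and C8 now hangs outside it on C5.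

Two further bonds are redrawn. N7-C8 rises to a double bond. C8-C5 drops to a single bond. The nitrogen lets go of C2 and keeps C8, while C5 takes up C2.

At the saddle point the reacting atoms C2, C5, C8 and N7 form a ring of four atoms. That saddle point and the minima on both sides of it were optimised at B3LYP-D3(BJ)/def2-SVP; each of the other levels is a single point on those structures.

Now your question splits into parts. How high is the barrier at the geometry's own level? What does each other level give for it? What does the step cost between its two ends? And what is the share of the dispersion term?

One convention before any energy: barriers are counted from the minimum at the reactant end of the path; unless something else is named they are given in electronic energy, in the gas phase, at B3LYP-D3(BJ)/def2-SVP.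

For the barrier itself, with the saddle point and the minima on both sides kept as optimised at B3LYP-D3(BJ)/def2-SVP, the barrier in electronic energy above the minimum at the reactant end of the path in the gas phase comes to 75.3 kcal/mol at B3LYP-D3(BJ)/def2-SVP, 74.5 kcal/mol at B3LYP/def2-SVP, 76.0 kcal/mol at M06-2X/def2-TZVP and 74.6 kcal/mol at ωB97M-V/def2-TZVP.

The reaction energies come next, in the same order of levels. Between reactant and product the calculation finds a reaction energy in electronic energy between the minima at the two ends of the path at B3LYP-D3(BJ)/def2-SVP in the gas phase that comes to 24.1 kcal/mol. Leaving the dispersion term out gives a reaction energy in electronic energy between the minima at the two ends of the path at B3LYP/def2-SVP//B3LYP-D3(BJ)/def2-SVP in the gas phase that comes to 22.5 kcal/mol. The third level yields a reaction energy in electronic energy between the minima at the two ends of the path at M06-2X/def2-TZVP//B3LYP-D3(BJ)/def2-SVP in the gas phase that comes to 20.8 kcal/mol. From the fourth comes a reaction energy in electronic energy between the minima at the two ends of the path at ωB97M-V/def2-TZVP//B3LYP-D3(BJ)/def2-SVP in the gas phase that comes to 20.6 kcal/mol.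

Now the differences in the barrier, one at a time. As for dispersion, at B3LYP-D3(BJ)/def2-SVP, in electronic energy, the D3(BJ) dispersion term moves the barrier, counted from the minimum at the reactant end of the path, by 0.8 kcal/mol, which counts as about the same. Turning to the other two levels, set against B3LYP-D3(BJ)/def2-SVP, M06-2X/def2-TZVP//B3LYP-D3(BJ)/def2-SVP moves the barrier, counted from the minimum at the reactant end of the path, by 0.7 kcal/mol, which counts as about the same, both in electronic energy in the gas phase. Finally, set against B3LYP-D3(BJ)/def2-SVP, ωB97M-V/def2-TZVP//B3LYP-D3(BJ)/def2-SVP moves the barrier, counted from the minimum at the reactant end of the path, by 0.7 kcal/mol, which counts as about the same, both in electronic energy in the gas phase.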